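Two bonds have to be made in `C/[N+:6]([CH2-:2])=[CH:7]\C#N.C[C:1](C=O)=[CH2:5]>>C[N:6]1[CH2:2][C@:1](C)(C=O)[CH2:5][C@@H:7]1C#N`: C7-C5 and C2-C1 form, and C5-C1 and N6-C7 drop to single bonds. No atom leaves, and every atom of the two reactants reappears in the product.

Where do the formal charges stand? In `[CH2-:2]/[N+:6](C)=[CH:7]/C#N` the nitrogen N6 bears a positive formal charge and the methylene carbon C2 a negative one. N6 also carries a methyl group and is double-bonded to C7, and C7 carries the cyano group and one hydrogen. The chain C2, N6, C7 therefore has a carbon at each end, and each of those carbons is a site for a new bond.

What does the other reactant bring? In `[CH2:5]=[C:1](C)C=O` the double bond C5-C1 joins a methylene end, C5, to C1, which carries a methyl group and a formyl group. This molecule has no formal charge.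

Which end meets which? C7 joins C5, and C2 joins C1. The cyano-bearing carbon thus meets the methylene end of the alkene, and the methylene carbon C2 meets the carbon with the methyl and formyl groups.

What stands at the end? The product `C[N:6]1[CH2:2][C@:1](C)(C=O)[CH2:5][C@@H:7]1C#N` has a five-membered ring of N6, C2, C1, C5 and C7. It carries no formal charge. C1 now has four carbon neighbours: C2, C5, the methyl carbon and the formyl carbon. C1 and C7 are stereocentres, and the drawing fixes both. The methyl group on N6, the cyano group and the formyl group all come through the step intact.

What shape does the saddle point take? The transition state of this step is endo, with the formyl group s-cis to the C5-C1 double bond, and C7-C5 and C2-C1 form in the same step.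

How high is that saddle point?

Each number in a solvent rests on single points at the gas-phase geometries, in electronic energy at B3LYP-D3(BJ)/def2-SVP, and is set against the gas phase; the barrier is counted from the complex of the two partners; up to 0.5 kcal/mol counts as about the same.

The calculation finds a barrier of 1.1 kcal/mol in the gas phase.

With the conductor-like model, acetonitrile lowers the barrier by 0.1 kcal/mol; toluene lowers it by 0.1 kcal/mol: both count as about the same as in the gas phase.

With SMD, acetonitrile raises the barrier by 0.1 kcal/mol; toluene raises it by 0.2 kcal/mol: both count as about the same as in the gas phase.

The conductor-like model and SMD lie within 0.5 kcal/mol of each other in the barrier, for each solvent.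

The charges are IAO charges.

The labelled atoms are C2, the methylene carbon on nitrogen; N6, the nitrogen with the methyl group; C7, the carbon with the cyano group; C1, the alkene carbon with the methyl and formyl groups; and C5, the methylene end of the alkene; at them C7-C5 and C2-C1 form, and C5-C1 and N6-C7 drop to single bonds.

At the transition state the labelled atoms bear about as much charge, signs aside, as at the reactant end of the path.

Of every 100 steps computed alike whose labelled atoms bear about as much charge, signs aside, at the transition state, acetonitrile in the conductor-like model lowers the barrier in 51, leaves it about the same in 33 and raises it in 16: this step is one of the 33 with about the same barrier; in SMD acetonitrile leaves this step's barrier about the same.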